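The forecaster could see the structures and the bonds that change, and it could see no number of the calculation. The step as drawn is `O=[N+]([O-])/[CH:3]=[CH:6]/[CH:9]=[CH2:1].FC[CH:4]=[O:8]>>O=[N+]([O-])[C@@H:3]1[CH:6]=[CH:9][CH2:1][C@H:4](CF)[O:8]1`. The step drawn here, read from left to right, is a hetero-Diels-Alder reaction of a diene with a heterodienophile. Partner A is `[CH2:1]=[CH:9]/[CH:6]=[CH:3]/[N+](=O)[O-]`, which bears C1, C3, C6 and C9, and partner B is `[O:8]=[CH:4]CF`, which bears C4 and O8.

What stands where on these structures? Partner A carries the nitro group on C3 and ends in a methylene group at C1. Partner B carries the fluoromethyl group on C4, the carbon of its carbonyl group, and O8 is the oxygen of that group. The new bonds are C1-C4 and C3-O8, so a ring of six atoms closes through C1, C9, C6, C3, O8 and C4. In the product C9-C6 rises to a double bond, and each of C1-C9, C6-C3 and C4-O8 drops to a single bond.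

How high should the climb be? The forecaster reasoned that the nitro group would drain electron density from the diene and that the carbonyl group of partner B would itself be electron-poor. The forecaster concluded that this poor pairing would lack a strong polar driving force and would give a barrier above that of a well-matched pair.

What should the new bonds look like at the saddle point? The forecaster reasoned that C1-C4 would be the more advanced bond, since C4 should be the most electrophilic site and C1 the most exposed diene terminus. It expected C3-O8 to trail, because oxygen would be a poor nucleophile toward a carbon bearing a withdrawing group and its lone pairs would engage late. The forecaster argued that the demanding barrier would place the transition state midway along the path.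

Now the climb itself. Here the level is ωB97M-V/def2-TZVP//B3LYP-D3(BJ)/def2-SVP in the gas phase, energies are told in electronic energy and a barrier is measured from the separated molecules, save where something else is named. The calculation gives a barrier of 24.9 kcal/mol at ωB97M-V/def2-TZVP//B3LYP-D3(BJ)/def2-SVP in the gas phase, in electronic energy, above the separated molecules. The blind forecast of 29.0 kcal/mol for the barrier in electronic energy above the separated molecules at ωB97M-V/def2-TZVP//B3LYP-D3(BJ)/def2-SVP in the gas phase proved 4.1 kcal/mol too high.

What shape does the path take? The path has a single stage, and its two sides are set apart by a reaction energy of -31.7 kcal/mol at ωB97M-V/def2-TZVP//B3LYP-D3(BJ)/def2-SVP in the gas phase, in electronic energy, between the separate, relaxed molecules of the two sides.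

Which pairing of frontier orbitals lies closer? The gap from the HOMO of partner A to the LUMO of partner B at B3LYP-D3(BJ)/def2-SVP, 6.2 eV, is larger than the gap from the HOMO of partner B to the LUMO of partner A at B3LYP-D3(BJ)/def2-SVP, 4.6 eV.

How far apart are the reacting atoms at the saddle point? The optimised structure has C1-C4 at 2.00 Å at the transition state. The forecast of 2.05 Å for C1-C4 proved 0.05 Å too long, which counts as a hit. Turning to the carbon-oxygen bond, the same structure has C3-O8 at 2.02 Å. The forecast of 2.35 Å for C3-O8 proved 0.33 Å too long. The product end of the path brings C1-C4 at 1.53 Å at the product end of the path and C3-O8 at 1.37 Å.

Where, then, does the transition state stand? By bond order is meant the Wiberg bond order in the IAO basis, by charge the IAO charge, at B3LYP-D3(BJ)/def2-SVP. The forming bonds show a bond order of 0.49 for C1-C4 at the transition state and a bond order of 0.35 for C3-O8. The framework around them shows a bond order of 1.42 for C9-C6, a bond order of 1.39 for C1-C9 and a bond order of 1.44 for C6-C3. The carbonyl group of partner B shows a bond order of 1.42 for C4-O8. As for progress, C1-C4 stands at 49% of its change in bond order, and C3-O8 stands at 34% of its change in bond order. On average the two forming bonds stand at 41% of their change in bond order. The blind forecast that the transition state would be central holds: the transition state is central.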